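Ethoxy member, then nitro member: `[CH2:6]=[N+:9]=[N-:1].CCO[C:8](C)=[CH2:7]>>CCO[C:8]1(C)[CH2:6][N:9]=[N:1][CH2:7]1` and `[CH2:6]=[N+:9]=[N-:1].C[C:8]([N+](=O)[O-])=[CH2:7]>>C[C:8]1([N+](=O)[O-])[CH2:6][N:9]=[N:1][CH2:7]1`.

The pair shown is made of two reactions of a single class: from left to right as drawn, a 1,3-dipolar cycloaddition of a diazo compound to an alkene each time.

One swap separates them: the ethoxy member has an ethoxy group on C8 where the nitro member has a nitro group. Note for later: that group sits directly on an atom whose bonds change, on both sides of each reaction. Left-hand side, both members: two molecules, the diazo compound with its chain C6, N9, N1 and the alkene with its double bond C8-C7. Right-hand side: one molecule, a ring of five atoms, running C8, C6, N9, N1, C7, with the varied group still on C8. New on the right are the two bonds C6-C8 and N1-C7. C6-N9 drops to a single bond, and C8-C7 drops to a single bond. The formal charges on N9 and N1 are gone.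

The four reaction energies are electronic energies, computed for the gas phase; a difference of 1.0 kcal/mol or less is too close to call; above that, the lower reaction energy is the more negative or less positive one; structures are not part of the comparison: reactants and products are those optimised at B3LYP-D3(BJ)/def2-SVP for both levels; either member's reaction energy is a difference between the separate, relaxed molecules of the two sides: right-hand side less left-hand side.

At B3LYP-D3(BJ)/def2-SVP the reaction energy of the ethoxy member is -26.5 kcal/mol and that of the nitro member -33.1 kcal/mol; the difference comes to 6.6 kcal/mol, and the lower value belongs to the nitro member.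

At ωB97M-V/def2-TZVP the ethoxy member shows a reaction energy of -32.4 kcal/mol, the nitro member one of -38.3 kcal/mol: the nitro member is lower in reaction energy by 5.9 kcal/mol.

The nitro member's reaction energy less the ethoxy member's equals the energy of an exchange on paper, in which the nitro member's reaction runs forwards and the ethoxy member's backwards.

The step from B3LYP-D3(BJ)/def2-SVP to ωB97M-V/def2-TZVP changes the reaction energy of the ethoxy member by -5.9 kcal/mol and that of the nitro member by -5.2 kcal/mol; the difference reads -6.6 kcal/mol at B3LYP-D3(BJ)/def2-SVP and -5.9 kcal/mol at ωB97M-V/def2-TZVP and so changes by 0.7 kcal/mol.

For this class the count runs over 132 pairs, which draw on 150 reactions: 0.5 kcal/mol is the median size of a difference's change, 5.8 kcal/mol that of a reaction energy's shift; in eight pairs out of ten the change is 1.3 kcal/mol or less; for the 92 pairs that can be ranked at B3LYP-D3(BJ)/def2-SVP, the ranking at ωB97M-V/def2-TZVP is the same in 77, reversed in none and too close to call in 15; this pair is part of that count.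

For a pair of the class that was not counted, no correction is applied: the difference at B3LYP-D3(BJ)/def2-SVP is taken over at ωB97M-V/def2-TZVP, and eight times out of ten that misses by 1.3 kcal/mol or less; of the 92 ranked pairs the ranking survives in 77; the 0.5 kcal/mol of a difference compares with 5.8 kcal/mol for a reaction energy on its own: at least double; the accuracy of either level is not what these counts test.

This pair: a change of 0.7 kcal/mol in the difference, within the 1.3 kcal/mol that covers eight pairs in ten; the ranking is the same both times: the nitro member lies lower at B3LYP-D3(BJ)/def2-SVP and at ωB97M-V/def2-TZVP.

How often such an estimate holds was counted on some computed cases of the class; for further cases it may hold less often.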